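In `C/[C:5](C(=O)C(F)(F)F)=[S+:1]\[O-:6].C[C:8]#[C:4]C(F)F>>C[C@@:5]1(C(=O)C(F)(F)F)[S:1][O:6][C:8](C)=[C:4]1C(F)F` two bonds have to be made, C5-C4 and O6-C8. C5-S1 drops to a single bond, and C4-C8, drawn as a triple bond in the alkyne, is a double bond in the product. As drawn, from left to right, this step is a 1,3-dipolar cycloaddition of a sulfine (a thiocarbonyl oxide) to an alkyne. This sulfine has two forms, and this step starts from the one with the larger group on carbon across from the oxygen; its barrier and reaction energy count from that form alone.

Read the partners as you would read them before setting up a flask. In the sulfine, C5 carries a methyl group and a trifluoroacetyl group, and S1 stands between C5 and O6, with a formal plus charge on S1 and a formal minus charge on O6. In the alkyne, C8 carries a methyl group and C4 a difluoromethyl group. C5 bonds to C4, O6 bonds to C8, and a five-membered ring closes through C5, S1, O6, C8 and C4.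

Between those two ends lies a saddle point, and B3LYP-D3(BJ)/def2-SVP is the level at which it and the minima on both sides were optimised. At that saddle point the reacting atoms form a ring of five atoms, and the shape is s-cis: the non-reacting carbonyl group on C5 has its oxygen on the same side of its bond to C5 as the double bond C5-S1. How much energy does it take to get there? And how far does that figure depend on the level, with the geometries left as they are? Throughout, energies are given in electronic energy at B3LYP-D3(BJ)/def2-SVP in the gas phase and a barrier is counted from the complex of the two partners, unless something else is named.

Four other levels are single points on these same geometries, so take the shifts one at a time. Start with a change of basis set and of the dispersion term: set against B3LYP-D3(BJ)/def2-SVP, B3LYP/6-31G(d)//B3LYP-D3(BJ)/def2-SVP raises the barrier, counted from the complex of the two partners, by 2.5 kcal/mol; both barriers are in electronic energy in the gas phase. Now keep the basis set of the geometry's own level: set against B3LYP-D3(BJ)/def2-SVP, B3LYP/def2-SVP//B3LYP-D3(BJ)/def2-SVP raises the barrier, counted from the complex of the two partners, by 3.4 kcal/mol; both barriers are in electronic energy in the gas phase. A different functional on that same basis set comes next: set against B3LYP-D3(BJ)/def2-SVP, PBE0-D3(BJ)/def2-SVP//B3LYP-D3(BJ)/def2-SVP lowers the barrier, counted from the complex of the two partners, by 1.4 kcal/mol; both barriers are in electronic energy in the gas phase. The fourth level differs in both functional and basis set: set against B3LYP-D3(BJ)/def2-SVP, ωB97X-D/6-311+G(d,p)//B3LYP-D3(BJ)/def2-SVP raises the barrier, counted from the complex of the two partners, by 3.7 kcal/mol; both barriers are in electronic energy in the gas phase.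

Now the barriers themselves, in the same order, with the geometry's own level at the head. With the saddle point and the minima on both sides kept as optimised at B3LYP-D3(BJ)/def2-SVP, the barrier in electronic energy above the complex of the two partners in the gas phase comes to 23.2 kcal/mol at B3LYP-D3(BJ)/def2-SVP, 25.7 kcal/mol at B3LYP/6-31G(d), 26.6 kcal/mol at B3LYP/def2-SVP, 21.8 kcal/mol at PBE0-D3(BJ)/def2-SVP and 26.9 kcal/mol at ωB97X-D/6-311+G(d,p).

What separates the two ends of the path once the ring is closed? The step has a reaction energy that comes to -51.4 kcal/mol between the minima at the two ends of the path, in electronic energy at B3LYP-D3(BJ)/def2-SVP in the gas phase. Next comes a reaction energy that comes to -47.5 kcal/mol between the minima at the two ends of the path, in electronic energy at B3LYP/6-31G(d)//B3LYP-D3(BJ)/def2-SVP in the gas phase. After that stands a reaction energy that comes to -48.5 kcal/mol between the minima at the two ends of the path, in electronic energy at B3LYP/def2-SVP//B3LYP-D3(BJ)/def2-SVP in the gas phase. Then comes a reaction energy that comes to -59.5 kcal/mol between the minima at the two ends of the path, in electronic energy at PBE0-D3(BJ)/def2-SVP//B3LYP-D3(BJ)/def2-SVP in the gas phase. The series closes with a reaction energy that comes to -51.8 kcal/mol between the minima at the two ends of the path, in electronic energy at ωB97X-D/6-311+G(d,p)//B3LYP-D3(BJ)/def2-SVP in the gas phase. Outside that comparison, ωB97M-V/def2-TZVP, which benchmarks usually find more accurate, gives this step a barrier of 29.0 kcal/mol and a reaction energy of -45.8 kcal/mol on the same geometries.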